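`FC(F)(F)O[C@H:1]1[CH2:3][c:6]2cccc[c:8]21`

Notes to self, on what sits where. C1 of `FC(F)(F)O[C@H:1]1[CH2:3][c:6]2cccc[c:8]21` carries a trifluoromethoxy group through its oxygen, plus one hydrogen, and it is the one stereocentre in the molecule. C3, next to it, is a plain methylene with two hydrogens and no substituent. C6 and C8 are the two fusion carbons of the benzene ring, neither with a hydrogen; C8 is bonded to C1, C6 is bonded to C3, and C6 and C8 are bonded to each other. The reactant is a benzene ring with a four-membered carbocycle fused onto it. The product is `C=c1cccc/c1=C\OC(F)(F)F`, and the whole step with its labels is `FC(F)(F)O[C@H:1]1[CH2:3][c:6]2cccc[c:8]21>>FC(F)(F)O/[CH:1]=[c:8]1\cccc[c:6]1=[CH2:3]`. The step drawn here, read from left to right, is an electrocyclic ring opening of a cyclobutene.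

Now bond by bond. C1-C3 breaks, and it is the one bond lost in this step. C1-C8 rises to a double bond. C6-C3 rises to a double bond. C6-C8 drops to a single bond. So the four-membered ring is gone in the product, while the six-membered carbocycle stays, now drawn with two exocyclic double bonds. The four ring carbons outside the reacting set each keep their hydrogen.

What ends up where: C1 keeps the trifluoromethoxy group and its hydrogen and becomes the outer end of the exocyclic double bond on C8. C3 stays a methylene and becomes the outer end of the exocyclic double bond on C6. The substituted and the unsubstituted ends of the broken bond therefore finish on neighbouring ring carbons. The stereocentre at C1 is gone, and in its place the double bond at C1 has a defined geometry as drawn: the oxygen stands cis to the ring carbon next to C8 and trans to C6. None of the bonds inside the trifluoromethoxy group changes, and both sides are neutral, with no formal charge anywhere. What does the path from the saddle point down to both ends say about C1-C3?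

Energies are electronic, at B3LYP-D3(BJ)/def2-SVP in the gas phase, counted from the minimum at the reactant end of the path; how far a bond has come means the share made of its change in Wiberg bond order between the path's two ends. The step has a barrier of 36.0 kcal/mol and a reaction energy of +13.2 kcal/mol. The saddle point in numbers: C1-C3 2.30 Å (bond order 0.53). The 210 steps of its class, computed alike, have a median of 45% for how far the breaking bond has come at the saddle point, and eight of ten lie between 41% and 49%; here it is 53%: this step lies over the upper end of that span. These steps split at their median reaction energy, -9.5 kcal/mol: the more downhill half has its saddle points at a median of 46%, the other half at 43%: 3 points apart, the more downhill half the further along, but step by step no tie bears it out (a correlation of +0.08 between reaction energy and progress): in this class the two halves do not part clearly; this step is of the less downhill half. Beside two other classes computed alike, from the most downhill on, each with its median reaction energy and the median of how far the bonds have come at its saddle points: an allylboration of an aldehyde, 67 steps: -36.4 kcal/mol, 38%; a Wolff rearrangement, 90 steps: -23.2 kcal/mol, 40%; this step's class, 210 steps: -9.5 kcal/mol, 45%. Within 4 points of the median of this step's class: there lie eight of ten or more of its steps, and so much a next step of the class has to allow for. At the more reliable ωB97M-V/def2-TZVP the median reaction energy for the Wolff rearrangement would be about -33 kcal/mol in place of -23.2 kcal/mol.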